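`CC(C)(C)[S@@:7](=O)[O:2][CH2:9][C:3](C(F)F)=[CH2:6]`

How much does this shift at sulfur care whether C3 carries a difluoromethyl group or a methoxy group? Take the difluoromethyl member as drawn: `CC(C)(C)[S@@:7](=O)[O:2][CH2:9][C:3](C(F)F)=[CH2:6]>>CC(C)(C)[S:7](=O)([CH2:6][C:3](C(F)F)=[CH2:9])=[O:2]`. The methoxy member starts from `[CH2:6]=[C:3]([CH2:9][O:2][S@:7](=O)C(C)(C)C)OC` and differs in that one group alone. Read along the chain of the reactant: S7 is bound to O2, O2 to C9, C9 to C3, and C3 carries the double bond to C6. In one step C6-S7 forms and C9-O2 breaks. The C6-C3 bond drops to a single bond, C3-C9 rises to a double bond, and O2-S7 gains double-bond character. The varied group stands on C3, which keeps all its neighbours. It sits next to both carbons where a bond is made or broken, C6 and C9. Does a group on this middle carbon reach the barrier at all? And does it touch the bond forming at C6 in the same way as the bond breaking at C9?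

Energies come next, and what follows is electronic energy at ωB97M-V/def2-TZVP on geometries from B3LYP-D3(BJ)/def2-SVP in the gas phase, with each barrier counted from the reactant at its lowest located minimum, wherever nothing else is named. In the calculation, going from the methoxy member to the difluoromethyl member lowers the barrier in electronic energy above the reactant at its lowest located minimum at ωB97M-V/def2-TZVP//B3LYP-D3(BJ)/def2-SVP in the gas phase by 4.2 kcal/mol, from 40.2 kcal/mol to 36.0 kcal/mol.

Now the two transition states, each with a ring of five reacting atoms: S7, O2, C9, C3 and C6. How far has each bond come? Here the bond orders are of Wiberg's kind, in the IAO basis, at B3LYP-D3(BJ)/def2-SVP. Start with the new bond at C6: the share of its change in bond order that C6-S7 has made at the transition state of the difluoromethyl member, 32%, is larger than that at the transition state of the methoxy member, 25%. Next, the bond breaking at C9, set against that new bond within each member. C9-O2 is further along than C6-S7 at the transition state of the difluoromethyl member, and at the transition state of the methoxy member, C6-S7 is less advanced than C9-O2. Across the pair, the two members are about the same in the mean share of their change in bond order that the two forming and breaking bonds have made and the share of its change in bond order that C9-O2 has made, all at the transition state.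

How evenly do the two bonds change? The answer from the calculation is that the synchronicity at the transition state of the difluoromethyl member, 0.69, is larger than that at the transition state of the methoxy member, 0.55. And where on the path does the saddle point stand? Here the transition state is central in both members.

What about the end of the step? The computed energies have it that the reaction energy in electronic energy between the reactant and the product, each at its lowest located minimum at ωB97M-V/def2-TZVP//B3LYP-D3(BJ)/def2-SVP in the gas phase for the methoxy member, -11.8 kcal/mol, is lower than that for the difluoromethyl member, -10.3 kcal/mol. From the method that built the geometries comes this comparison of the two barriers: the barrier in electronic energy above the reactant at its lowest located minimum at B3LYP-D3(BJ)/def2-SVP in the gas phase for the methoxy member, 36.8 kcal/mol, is higher than that for the difluoromethyl member, 35.3 kcal/mol.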